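Look first at what stands around the reacting atoms in `O=[c:6]1[o:9][c:5](-c2cccc(C3CCCC3)c2)[n:1][s:8]1`. You have a five-membered ring made of two carbons, an oxygen, a nitrogen and a sulfur. C5 carries the aryl group, a benzene ring with a cyclopentyl group meta to the point of attachment. What are the neighbours of C5 in the ring? O9 on one side and N1 on the other. And C6? It is a carbonyl carbon: it holds an oxygen outside the ring by a double bond, and it has O9 and S8 as its ring neighbours. N1 is bonded to S8, so the sulfur closes the ring back to C6.

Now write the reaction out: `O=[c:6]1[o:9][c:5](-c2cccc(C3CCCC3)c2)[n:1][s:8]1>>O=[C:6]=[O:9].c1cc(C2CCCC2)cc([C:5]#[N+:1][S-:8])c1`. What must change to get from the left side to the right side? Two bonds break, C5-O9 and S8-C6, and they break in the same step. No bond forms. Which neighbours are left to each atom? C6 keeps its two oxygens, C5 keeps N1 and the aryl ring, and S8 keeps N1 alone. One fragment is therefore carbon dioxide, `O=[C:6]=[O:9]`, and C6-O9 rises to a double bond. The other fragment is `[S-:8][N+:1]#[C:5]c1cccc(C2CCCC2)c1`, a linear chain of C5, N1 and S8 as drawn, with the aryl ring on C5. C5-N1 is drawn as a triple bond there, with a formal plus charge on N1 and a formal minus charge on S8.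

So how high is the pass that leads from this ring to the two fragments? Energies are electronic, at B3LYP-D3(BJ)/def2-SVP; the barrier is counted from the minimum at the reactant end of the path; each number in a solvent rests on single points at the gas-phase geometries and is set against the gas phase; 0.5 kcal/mol or less counts as about the same. The calculation finds a barrier of 33.4 kcal/mol in the gas phase for this step. In the conductor-like model acetonitrile lowers the barrier by 1.2 kcal/mol and toluene lowers it by 0.6 kcal/mol. In SMD acetonitrile lowers the barrier by 1.5 kcal/mol and toluene lowers it by 0.9 kcal/mol. For each solvent the two continuum models, the conductor-like one and SMD, give barriers within 0.5 kcal/mol of each other. The charges are IAO charges. The labelled atoms are C5, N1, S8, O9 and C6, the atoms of the ring as drawn; C5-O9 and S8-C6 break, and C5-N1 and C6-O9 change their bond order. Signs aside, the labelled atoms bear 0.19 e less charge at the transition state than at the reactant end of the path. Take 100 steps computed alike whose labelled atoms bear over 0.10 e less charge, signs aside, at the transition state: acetonitrile in the conductor-like model lowers the barrier in 31 of them, leaves it about the same in 35 and raises it in 34; this step is among the 31 with the lower barrier; in SMD acetonitrile lowers this step's barrier. B3LYP-D3(BJ)/def2-SVP puts this step's gas-phase barrier too low: on the same geometries ωB97M-V/def2-TZVP gives 40.9 kcal/mol.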